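In `O=C/[CH:1]=[CH:4]/[CH2:9][O:6][C:7]#[N:8]>>O=C[C@@H:1]([N:8]=[C:7]=[O:6])[CH:4]=[CH2:9]`, N8-C1 has to form and O6-C9 has to break. As drawn, from left to right, this step is a [3,3]-sigmatropic rearrangement of an allylic cyanate or thiocyanate to an isocyanate or isothiocyanate.

Reading the drawing, the cyanate group hangs on C9 through O6, and the far end of that group, N8, is the atom that ends up on C1. C1 carries the aldehyde group, and in the starting material it is double-bonded to C4. The rest of the electron bookkeeping can be read off the two ends of the arrow. C4-C1 drops to a single bond. C9-C4 rises to a double bond. C7-O6 rises to a double bond. N8-C7 drops from a triple to a double bond. In the product, C1 holds the aldehyde group, the isocyanate group and a vinyl group.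

The saddle point and the minima on both sides were optimised at B3LYP-D3(BJ)/def2-SVP in the gas phase, and every other level here is a single point on those geometries. At the saddle point the reacting atoms form a ring of six atoms, and the shape is s-cis: the carbonyl group on C1 has its oxygen on the same side of its bond to C1 as the double bond C4-C1. How high is the barrier on the way from cyanate to isocyanate? And how far does that number differ when the same geometries are taken to other levels? Barriers are counted from the reactant at its lowest located minimum; unless something else is named they are given in electronic energy, in the gas phase, at B3LYP-D3(BJ)/def2-SVP.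

Take the dispersion term first: at B3LYP-D3(BJ)/def2-SVP, in electronic energy, the D3(BJ) dispersion term lowers the barrier, counted from the reactant at its lowest located minimum, by 2.6 kcal/mol. With another basis set and the dispersion term left out, set against B3LYP-D3(BJ)/def2-SVP, B3LYP/6-31G(d)//B3LYP-D3(BJ)/def2-SVP raises the barrier, counted from the reactant at its lowest located minimum, by 1.6 kcal/mol, both in electronic energy in the gas phase. Keeping the dispersion term and changing the basis set, set against B3LYP-D3(BJ)/def2-SVP, B3LYP-D3(BJ)/def2-TZVP//B3LYP-D3(BJ)/def2-SVP lowers the barrier, counted from the reactant at its lowest located minimum, by 1.1 kcal/mol, both in electronic energy in the gas phase. Changing the functional alone, set against B3LYP-D3(BJ)/def2-SVP, PBE0-D3(BJ)/def2-SVP//B3LYP-D3(BJ)/def2-SVP raises the barrier, counted from the reactant at its lowest located minimum, by 3.3 kcal/mol, both in electronic energy in the gas phase. Changing both the functional and the basis set, set against B3LYP-D3(BJ)/def2-SVP, PBE0-D3(BJ)/def2-TZVP//B3LYP-D3(BJ)/def2-SVP raises the barrier, counted from the reactant at its lowest located minimum, by 2.3 kcal/mol, both in electronic energy in the gas phase.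

Now to the barriers themselves, in the same order. The geometry's own level gives a barrier of 15.7 kcal/mol at B3LYP-D3(BJ)/def2-SVP in the gas phase, in electronic energy, above the reactant at its lowest located minimum. Leaving out the dispersion term brings a barrier of 18.3 kcal/mol at B3LYP/def2-SVP//B3LYP-D3(BJ)/def2-SVP in the gas phase, in electronic energy, above the reactant at its lowest located minimum. The other basis set, again with the term left out, brings a barrier of 17.3 kcal/mol at B3LYP/6-31G(d)//B3LYP-D3(BJ)/def2-SVP in the gas phase, in electronic energy, above the reactant at its lowest located minimum. Keeping the term and changing the basis set brings a barrier of 14.6 kcal/mol at B3LYP-D3(BJ)/def2-TZVP//B3LYP-D3(BJ)/def2-SVP in the gas phase, in electronic energy, above the reactant at its lowest located minimum. Changing the functional alone brings a barrier of 19.0 kcal/mol at PBE0-D3(BJ)/def2-SVP//B3LYP-D3(BJ)/def2-SVP in the gas phase, in electronic energy, above the reactant at its lowest located minimum. Changing both the functional and the basis set brings a barrier of 18.0 kcal/mol at PBE0-D3(BJ)/def2-TZVP//B3LYP-D3(BJ)/def2-SVP in the gas phase, in electronic energy, above the reactant at its lowest located minimum.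

Now the reaction energies, in the same order, for the change from `N#COC/C=C/C=O` to `C=C[C@@H](C=O)N=C=O`. The calculation starts with a -29.1 kcal/mol reaction energy at B3LYP-D3(BJ)/def2-SVP in the gas phase, in electronic energy, between the reactant and the product, each at its lowest located minimum. Next stands a -27.8 kcal/mol reaction energy at B3LYP/def2-SVP//B3LYP-D3(BJ)/def2-SVP in the gas phase, in electronic energy, between the reactant and the product, each at its lowest located minimum. Then comes a -24.2 kcal/mol reaction energy at B3LYP/6-31G(d)//B3LYP-D3(BJ)/def2-SVP in the gas phase, in electronic energy, between the reactant and the product, each at its lowest located minimum. The list goes on with a -26.5 kcal/mol reaction energy at B3LYP-D3(BJ)/def2-TZVP//B3LYP-D3(BJ)/def2-SVP in the gas phase, in electronic energy, between the reactant and the product, each at its lowest located minimum. After that stands a -31.3 kcal/mol reaction energy at PBE0-D3(BJ)/def2-SVP//B3LYP-D3(BJ)/def2-SVP in the gas phase, in electronic energy, between the reactant and the product, each at its lowest located minimum. The closing entry is a -28.4 kcal/mol reaction energy at PBE0-D3(BJ)/def2-TZVP//B3LYP-D3(BJ)/def2-SVP in the gas phase, in electronic energy, between the reactant and the product, each at its lowest located minimum.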